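On the left of `CCC/[CH:6]=[CH:9]/[C:2](C)(C)[O:7][C:4]#[N:3]>>CCC[C@H:6]([CH:9]=[C:2](C)C)[N:3]=[C:4]=[O:7]`, C2 carries two methyl groups and O7, and O7 carries the cyano group, made up of C4 and N3. C2 is also joined to C9, C9 is double-bonded to C6, and C6 bears a propyl group and a hydrogen. On the right, N3 sits on C6 beside the propyl group, the two methyl groups remain on C2, and C4 stands between N3 and O7 in an isocyanate group. Reading the two sides against each other, N3-C6 forms and O7-C2 breaks. In the same step, C9-C6 drops to a single bond, C2-C9 rises to a double bond and C4-O7 rises to a double bond, while the triple bond N3-C4 becomes a double bond.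

The step drawn here, read from left to right, is a [3,3]-sigmatropic rearrangement of an allylic cyanate or thiocyanate to an isocyanate or isothiocyanate.

The saddle point and the minima on both sides were optimised at B3LYP-D3(BJ)/def2-SVP in gas phase, and at the saddle point the reacting atoms form a ring of six atoms. Every other level below is a single point on those geometries. How high is the barrier at the geometry's own level, how far does the number differ at each other level, and what does each level give for the reaction energy?

Unless something else is named, an energy here is an electronic energy at B3LYP-D3(BJ)/def2-SVP in the gas phase and a barrier is counted from the reactant at its lowest located minimum. The calculation arrives at a barrier of 9.3 kcal/mol at B3LYP-D3(BJ)/def2-SVP in the gas phase, in electronic energy, above the reactant at its lowest located minimum. For the whole step it has a reaction energy of -27.6 kcal/mol at B3LYP-D3(BJ)/def2-SVP in the gas phase, in electronic energy, between the reactant and the product, each at its lowest located minimum.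

Of the single points, B3LYP-D3(BJ)/def2-TZVP differs from the geometry's level in the basis set alone. This level yields a barrier of 7.4 kcal/mol at B3LYP-D3(BJ)/def2-TZVP//B3LYP-D3(BJ)/def2-SVP in the gas phase, in electronic energy, above the reactant at its lowest located minimum, with a reaction energy of -25.8 kcal/mol at B3LYP-D3(BJ)/def2-TZVP//B3LYP-D3(BJ)/def2-SVP in the gas phase, in electronic energy, between the reactant and the product, each at its lowest located minimum. With B3LYP-D3(BJ)/def2-SVP as the reference, B3LYP-D3(BJ)/def2-TZVP//B3LYP-D3(BJ)/def2-SVP gives a barrier, counted from the reactant at its lowest located minimum, that is 1.9 kcal/mol lower, in electronic energy in the gas phase.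

A third basis set stands in the name B3LYP/6-31G(d). Its single point returns a barrier of 10.8 kcal/mol at B3LYP/6-31G(d)//B3LYP-D3(BJ)/def2-SVP in the gas phase, in electronic energy, above the reactant at its lowest located minimum, alongside a reaction energy of -25.4 kcal/mol at B3LYP/6-31G(d)//B3LYP-D3(BJ)/def2-SVP in the gas phase, in electronic energy, between the reactant and the product, each at its lowest located minimum. With B3LYP-D3(BJ)/def2-SVP as the reference, B3LYP/6-31G(d)//B3LYP-D3(BJ)/def2-SVP gives a barrier, counted from the reactant at its lowest located minimum, that is 1.5 kcal/mol higher, in electronic energy in the gas phase.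

The remaining three levels carry other functionals in their names, and they are taken one after another. The step now has a barrier of 11.2 kcal/mol at PBE0-D3(BJ)/def2-TZVP//B3LYP-D3(BJ)/def2-SVP in the gas phase, in electronic energy, above the reactant at its lowest located minimum, paired with a reaction energy of -27.6 kcal/mol at PBE0-D3(BJ)/def2-TZVP//B3LYP-D3(BJ)/def2-SVP in the gas phase, in electronic energy, between the reactant and the product, each at its lowest located minimum. With B3LYP-D3(BJ)/def2-SVP as the reference, PBE0-D3(BJ)/def2-TZVP//B3LYP-D3(BJ)/def2-SVP gives a barrier, counted from the reactant at its lowest located minimum, that is 1.9 kcal/mol higher, in electronic energy in the gas phase. Next comes a barrier of 13.6 kcal/mol at ωB97X-D/6-311+G(d,p)//B3LYP-D3(BJ)/def2-SVP in the gas phase, in electronic energy, above the reactant at its lowest located minimum, beside a reaction energy of -26.0 kcal/mol at ωB97X-D/6-311+G(d,p)//B3LYP-D3(BJ)/def2-SVP in the gas phase, in electronic energy, between the reactant and the product, each at its lowest located minimum. With B3LYP-D3(BJ)/def2-SVP as the reference, ωB97X-D/6-311+G(d,p)//B3LYP-D3(BJ)/def2-SVP gives a barrier, counted from the reactant at its lowest located minimum, that is 4.3 kcal/mol higher, in electronic energy in the gas phase. The series closes with a barrier of 19.1 kcal/mol at M06-2X/6-31G(d)//B3LYP-D3(BJ)/def2-SVP in the gas phase, in electronic energy, above the reactant at its lowest located minimum, next to a reaction energy of -21.1 kcal/mol at M06-2X/6-31G(d)//B3LYP-D3(BJ)/def2-SVP in the gas phase, in electronic energy, between the reactant and the product, each at its lowest located minimum. With B3LYP-D3(BJ)/def2-SVP as the reference, M06-2X/6-31G(d)//B3LYP-D3(BJ)/def2-SVP gives a barrier, counted from the reactant at its lowest located minimum, that is 9.8 kcal/mol higher, in electronic energy in the gas phase.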